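`N[N:2]=[CH2:4].[H]/N=[CH:3]\[OH:9]>>[H]/N=[CH:3]\[CH2:4][N:2](N)[OH:9]` Of the three places along the path, at which is the oxygen atom of the hydroxyl group most negative? One partner, `N[N:2]=[CH2:4]`, is a hydrazone of a methylene group, with an amino group on the doubly bonded nitrogen. The other, `[H]/N=[CH:3]\[OH:9]`, has an imine carbon that bears a hydroxyl group. In the product, `[H]/N=[CH:3]\[CH2:4][N:2](N)[OH:9]`, C4-C3 forms, N2-O9 forms and C3-O9 breaks. In the calculation the reactant end of the path is one complex in which the two partners lie side by side.

Atom by atom, the IAO charge, at B3LYP-D3(BJ)/def2-SVP, in e at the reactant end of the path, then at the transition state, then at the product end: C3 0.23, 0.15, 0.02; O9 -0.48, -0.60, -0.46; N2 -0.15, 0.00, 0.02; C4 -0.16, -0.19, -0.18. O9 is the hydroxyl oxygen, bonded to the imine carbon on the left of the drawing and to nitrogen on the right, and at the transition state O9 is more negative than at the reactant end of the path, by 0.12 e, and than at the product end, by 0.14 e. N2 is the hydrazone nitrogen, placed between the amino group and the methylene carbon, and among the labelled atoms N2 has become more positive by 0.15 e on the way to the transition state, more than any other.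

Again reactant end, transition state, product end of the path: the Wiberg orders (IAO basis, at B3LYP-D3(BJ)/def2-SVP) of the bonds that change: C4-C3 0.00, 0.85, 0.99; N2-O9 0.00, 0.33, 0.95; C3-O9 1.12, 0.50, 0.00; C4-N2 1.92, 1.05, 0.98. C4-C3 joins the methylene carbon to the imine carbon, N2-O9 joins the hydrazone nitrogen to the hydroxyl oxygen, and of the bonds that form or break, C4-C3, which forms, has come furthest at the transition state, 86% of its change in bond order, and N2-O9, which forms, least, 34%. In the mode that belongs to the single imaginary frequency of 666i cm-1 at the transition state, C3-O9 has the largest share of the stretching of the three forming and breaking bonds: 73%. The Wiberg orders of an atom's own changing bonds, summed at the reactant end of the path, then at the transition state, then at the product end: O9 (N2-O9 and C3-O9): 1.12, 0.83, 0.95, with its lowest value at the transition state; N2 (N2-O9 and C4-N2): 1.92, 1.38, 1.93, with its lowest value at the transition state. Lowest at the transition state, by 0.10 or more against both ends, in 95, neither lowest nor highest by that much in 5, highest in 0: that is how the sum of the orders of an atom's changing bonds stands in every 100 labelled atoms, in the steps computed for this set as this one was, that have two or more such bonds and are more negative at the transition state than at either end of the path; O9 is among the 95 with the lowest sum at the transition state. The four reacting atoms C4, C3, O9 and N2 form a ring at the transition state, and the computed path through it has a 74.2 kcal/mol barrier in electronic energy above the separated molecules at ωB97M-V/def2-TZVP//B3LYP-D3(BJ)/def2-SVP in the gas phase.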